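Look at the reactant with me before any number comes in. It is `C/C=C(O)\C(N)=C\N`, a chain of four conjugated carbons with a methyl group at one terminus. Read it again with the labels of the second channel, `C/[CH:4]=[C:9](O)\[C:2](N)=[CH:1]\N`. C4 carries the methyl group and a hydrogen. C9 carries the hydroxyl group. C2 carries an amino group, and C1 carries the other amino group and a hydrogen. Two drawn double bonds, C9-C4 and C2-C1, are joined by the drawn single bond C9-C2.

What can such a chain do within itself? Two things are told here. In channel 1, written `C/C=[C:9](O)\[C:2](=[CH:1]\N)[NH2:7]>>C/C=[C:9](/O)[CH:1](N)[C-:2]=[NH2+:7]`, the carbon C9 and everything attached to it changes its neighbour: C9-C2 breaks and C9-C1 forms. In the product C1 holds the shifted group, its amino group and a hydrogen, while C2 keeps only C1 and N7 and is drawn with a negative formal charge, N7 with a positive one. C2-C1 drops to a single bond, and C2-N7 rises to a double bond. At the saddle point C9, C1 and C2 form a ring of three atoms, and N7 lies outside it.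

In channel 2, written `C/[CH:4]=[C:9](O)\[C:2](N)=[CH:1]\N>>C[CH:4]1[CH:1](N)[C:2](N)=[C:9]1O`, the two termini of the chain meet: C1-C4 forms. No bond breaks. C9-C4 drops to a single bond, C2-C1 drops to a single bond, and C9-C2 rises to a double bond. The product `CC1C(O)=C(N)C1N` is a cyclobutene, and the reacting atoms at the saddle point form a ring of four.

So you have the questions. How far has each changing bond come at its saddle point? How high is each barrier? What does each product side have for a reaction energy?

A word on the yardstick: by bond order is meant the Wiberg bond order in the IAO basis, at B3LYP-D3(BJ)/def2-SVP on the data set's geometries.

Take the shift. Where does C9 sit between its two partners? The optimised saddle point shows C9-C1 at 1.73 Å and C9-C2 at 1.75 Å at the transition state of channel 1. On the bond orders there, C9-C1 has made 62% of its change in bond order, and C9-C2 has made 45% of its change in bond order. Set one beside the other: at the transition state of channel 1, C9-C1 is further along than C9-C2.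

Now the ring closure, where there is one new bond to ask about. Its saddle point has C1-C4 measuring 2.21 Å at the transition state of channel 2, and C1-C4 has made 47% of its change in bond order. Where do the two saddle points stand between their two sides? The calculation finds that the transition state is central in both channels.

Now you need energies, and a convention for them: what follows is electronic energy at B3LYP-D3/TZVP in the gas phase wherever nothing else is named, with each barrier counted from the reactant as the data set optimised it on its own. The energies are the RGD1 data set's own, at B3LYP-D3/TZVP; the set assigned each saddle point to its reaction with a trained classifier and reports no path followed from any of them at a DFT level; bond orders and charges are ours, at B3LYP-D3(BJ)/def2-SVP on the data set's geometries.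

What of the two product sides? Here the reaction energy in electronic energy at B3LYP-D3/TZVP in the gas phase (between the molecules of the two sides, each as the data set optimised it on its own) on channel 1, 37.6 kcal/mol, is higher than that on channel 2, 10.0 kcal/mol.

And the barriers, the point of the whole comparison? In the calculation, going from channel 1 to channel 2 lowers the barrier in electronic energy at B3LYP-D3/TZVP in the gas phase (above the reactant as the data set optimised it on its own) by 23.1 kcal/mol, from 56.3 kcal/mol to 33.2 kcal/mol. The verdict for the fork is that channel 2 has the lower barrier of the two channels told here.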